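`C[C:4](=[O:5])[CH:8]=[C:1]=[O:10].C[Si](C)(C)[C:6]#[CH:9]`

Which bonds have to be made between O5, C6, C1 and C9, and which bonds around them have to change? Start from the reaction as drawn: `C[C:4](=[O:5])[CH:8]=[C:1]=[O:10].C[Si](C)(C)[C:6]#[CH:9]>>C[Si](C)(C)[c:6]1[o:5][c:4](C)[cH:8][c:1](=[O:10])[cH:9]1`. The step drawn here, read from left to right, is a [4+2] cycloaddition of an alpha-oxoketene with an alkyne to a 4H-pyran-4-one.

Take the left-hand molecule, `C[C:4](=[O:5])[CH:8]=[C:1]=[O:10]`. What does it hold? C4 carries a methyl group and is double-bonded to O5, and that end is a ketone. C4 is joined by a single bond to C8, which bears one hydrogen. C8 is double-bonded to C1, and C1 is double-bonded to O10: that is the ketene end. Now the partner, `[CH:9]#[C:6][Si](C)(C)C`. Its triple bond is C6-C9; C6 carries the trimethylsilyl group and C9 carries a hydrogen.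

Which end of the alkyne meets which end of the ketene? As drawn, the ketone oxygen O5 takes C6, the carbon with the silyl group, and the ketene carbon C1 takes C9, the carbon with the hydrogen. So O5-C6 forms and C1-C9 forms. Does anything break? No bond is lost outright; the other changes are changes of order. O5-C4 drops to a single bond, C8-C1 drops to a single bond, C4-C8 rises to a double bond, and the triple bond C6-C9 becomes a double bond. And O10? It is drawn double-bonded to C1 on both sides of the arrow. The product, `C[c:4]1[cH:8][c:1](=[O:10])[cH:9][c:6]([Si](C)(C)C)[o:5]1`, has a new six-membered ring, with O5 in it between C6 and C4, and with C1 and its O10 opposite O5.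

Gas phase, electronic energies, barriers from the separated molecules; the geometries come from B3LYP-D3(BJ)/def2-SVP. Between B3LYP-D3(BJ)/def2-SVP and B3LYP-D3(BJ)/def2-TZVP this step's barrier moves by +4.7 kcal/mol: from 11.1 kcal/mol to 15.8 kcal/mol. The 47 steps of its class computed alike show +3.4 kcal/mol in the median for that change, eight of ten between +2.9 kcal/mol and +4.1 kcal/mol: this step lies over the upper end of that span. The barrier at B3LYP-D3(BJ)/def2-SVP with the class's median added came within 0.7 kcal/mol of the barrier at B3LYP-D3(BJ)/def2-TZVP in eight of ten or more of these steps: allow for as much on a next step of the class. For this step the sum is 14.5 kcal/mol and the barrier at B3LYP-D3(BJ)/def2-TZVP 15.8 kcal/mol: 1.3 kcal/mol apart, outside the allowance.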